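In `[H]/[N:4]=[CH:8]/[CH:2](O)[CH:7](NN)[OH:6]>>NN[CH:7]=[O:6].O/[CH:2]=[CH:8]\[NH2:4]`, the bond to be made is N4-H6, and the two bonds to be broken are O6-H6 and C7-C2. By its class are meant the steps of two public data sets, computed anew, that share its pattern of bonds formed, broken and changed in order between the same elements.

What does the reactant look like as drawn? The reactant `[H]/[N:4]=[CH:8]/[CH:2](O)[CH:7]([OH:6])NN` is an open chain of three carbon atoms, C8, C2 and C7, with N4 attached to C8. N4 bears one hydrogen and is double-bonded to C8, and C8 bears one hydrogen of its own. C2, in the middle of the chain, bears one hydrogen and a hydroxyl group. C7 bears one hydrogen, a hydrazino group and the oxygen O6, and O6 carries H6.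

How are the reacting atoms connected? Along the drawn skeleton they run H6, O6, C7, C2, C8, N4, an unbranched line of six atoms with H6 at one end and N4 at the other. The hydroxyl group on C2 and the hydrazino group on C7 hang on this line, and none of their bonds changes. The new bond N4-H6 joins the two ends of the line, and C7-C2, in its middle, is a bond that breaks. At the saddle point the reacting atoms form a ring of six atoms.

What comes out of the step? C7-C2 is lost, so the chain parts into two molecules. One is `NN[CH:7]=[O:6]`. In it, C7-O6 rises to a double bond, and C7 bears a hydrogen and the hydrazino group. The other is `O/[CH:2]=[CH:8]\[NH2:4]`. In it, C2-C8 rises to a double bond, N4-C8 drops to a single bond, and N4 now bears two hydrogens, the former H6 among them, as an amino group.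

Barriers from the minimum at the reactant end of the path, in electronic energy, in the gas phase, on geometries optimised at B3LYP-D3(BJ)/def2-SVP. +0.8 kcal/mol: by so much this step's barrier moves from M06-2X/def2-TZVP, 29.8 kcal/mol, to ωB97M-V/def2-TZVP, 30.6 kcal/mol. The class's own record, 31 steps computed alike: a median move of +0.5 kcal/mol, eight of ten from -0.1 kcal/mol to +1.4 kcal/mol: this step lies inside that span. The class's median move, +0.5 kcal/mol, is small: what counts on a next step of this class computed alike is the allowance: the barrier at M06-2X/def2-TZVP with the median added came within 0.9 kcal/mol of the barrier at ωB97M-V/def2-TZVP in eight of ten or more of these steps. This step's own sum, 30.3 kcal/mol, misses its barrier at ωB97M-V/def2-TZVP by 0.3 kcal/mol: within the allowance; with nothing added the two barriers lie 0.8 kcal/mol apart; this step is one of the 31 steps counted.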